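In the step `CC[O:7][C@@:5]1(CC2CCC2)[N:2]=[N:8]1>>CC[O:7][C:5]CC1CCC1.[N:2]#[N:8]`, C5 carries the oxygen O7 of an ethoxy group and the methylene carbon of a cyclobutylmethyl group, and it shares a three-membered ring with N2 and N8. As drawn, from left to right, this step is a loss of dinitrogen from a diazirine to a carbene. The reactant `CC[O:7][C:5]1(CC2CCC2)[N:2]=[N:8]1` is a neutral molecule in which N2 and N8 are joined by a double bond and each is singly bonded to C5, a carbon with four bonded neighbours and no hydrogen. The methylene carbon links C5 to a four-membered ring of carbon atoms. The product side holds two separate molecules. One is the carbene `CC[O:7][C:5]CC1CCC1`, in which C5 has two bonded neighbours, O7 and the methylene carbon, and is drawn with no formal charge. The other is dinitrogen `[N:2]#[N:8]`, made up of N2 and N8 alone. Two bonds break, C5-N2 and C5-N8, and the three-membered ring is gone with them. No pair of atoms is newly joined on the product side. N2-N8 rises to a triple bond. Each reaction energy is taken between the separate, relaxed molecules of the two sides; one set of geometries, optimised at B3LYP-D3(BJ)/def2-SVP, serves both levels; all energies are electronic energies in the gas phase. This step's reaction energy reads 0.9 kcal/mol at M06-2X/def2-TZVP and -1.5 kcal/mol at ωB97M-V/def2-TZVP, a shift of -2.4 kcal/mol; so the reaction energy changes sign with the level. For this class (107 counted steps), the median shift is -2.6 kcal/mol and eight of ten fall between -2.9 kcal/mol and -1.8 kcal/mol; this step, one of those counted, lies inside that span. On a further step of the class, take 2.6 kcal/mol off its reaction energy at M06-2X/def2-TZVP to estimate the one at ωB97M-V/def2-TZVP; 0.8 kcal/mol is the margin, that span's farthest reach from its median; such a margin covers the move from one level to the other and says nothing of the error left at the second. This step by the rule: 0.9 kcal/mol less 2.6 kcal/mol comes to -1.7 kcal/mol; at ωB97M-V/def2-TZVP the calculation gives -1.5 kcal/mol, 0.2 kcal/mol away, inside the margin.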